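The nitrone `C/[CH:3]=[N+:6](/C)[O-:1]` carries a methyl group on its carbon C3 and a second methyl group on N6, with a formal positive charge on N6 and a formal negative charge on O1. The alkyne `FC[C:2]#[CH:7]` has a terminal hydrogen on C7 and a fluoromethyl group on C2. The product side holds the single molecule `C[C@@H:3]1[N:6](C)[O:1][C:2](CF)=[CH:7]1`. As drawn, from left to right, this step is a 1,3-dipolar cycloaddition of a nitrone to an alkyne. Two bonds are new on the product side: C3-C7 joins the nitrone carbon to the terminal alkyne carbon, and O1-C2 joins the nitrone oxygen to the alkyne carbon that bears the fluoromethyl group. No link between two atoms is gone. C3-N6 drops to a single bond, and C7-C2, a triple bond in the alkyne, is a double bond in the product. The product ring has five atoms, and N6 and O1 carry no formal charge in it. C3 is a stereocentre in the product, drawn with one configuration. The class is one in which two molecules become one; the two reaction energies told here are taken between the separate, relaxed molecules of the two sides, as the product side's energy less the reactant side's; energies, geometries and harmonic frequencies alike come from B3LYP-D3(BJ)/def2-SVP, gas phase. This step's reaction energy: -50.8 kcal/mol in electronic energy, -46.6 kcal/mol with zero-point energy; the correction is +4.2 kcal/mol. The correction is a change in zero-point energy, the energy that every vibration keeps even at absolute zero: one molecule made from two has more vibrations than the two had together. Whatever the class, over 22,029 computed steps in which two molecules become one, the largest with 28 non-hydrogen atoms, the median correction is +4.5 kcal/mol, four in five from +3.4 kcal/mol to +5.6 kcal/mol; so a step of no known class is estimated by its electronic reaction energy plus 4.5 kcal/mol, with 1.1 kcal/mol as the margin. That margin comes from the classes counted, most of them cycloadditions, and holds less often outside them. In this one class 424 steps are counted: median correction +3.9 kcal/mol, four fifths of them between +3.3 kcal/mol and +4.3 kcal/mol; this step lies inside that range. On a further step of the class the estimate of the reaction energy with zero-point energy is its electronic reaction energy plus 3.9 kcal/mol, give or take 0.6 kcal/mol (how far that range reaches from its median); such a margin covers the correction alone and says nothing of how accurate either reaction energy is. On this step, by the count of molecules alone, -50.8 kcal/mol plus 4.5 kcal/mol gives -46.3 kcal/mol, 0.3 kcal/mol from the computed -46.6 kcal/mol: inside the count's margin of 1.1 kcal/mol. By the class's median, -50.8 kcal/mol plus 3.9 kcal/mol, the estimate for this step is -46.9 kcal/mol: a gap of 0.3 kcal/mol to the computed -46.6 kcal/mol, inside the class's margin of 0.6 kcal/mol; on this step neither rule is the closer.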